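The reactant `C[C:7]([C:2]#[C:3][NH2:1])([OH:6])[CH2:5]O` is built around C7, a carbon with four different neighbours: a methyl group, the hydroxyl oxygen O6, the hydroxymethyl carbon C5 and the alkyne carbon C2. C2 is triply bonded to C3, and C3 carries the amino nitrogen N1. The reacting atoms thus lie along one chain from N1 through C3 and C2 to C7, with C5 and O6 as branches on C7.

What has to happen to reach `C/[C:7](=[C:2](/[C-:3]=[NH2+:1])[CH2:5]O)[OH:6]`? In the product the hydroxymethyl group stands on C2. The bond C7-C5 breaks and the bond C5-C2 forms, so the group shifts from one carbon to its neighbour. C7-C2 rises to a double bond, and C2-C3 drops from a triple bond to a single bond. C3 is left with a formal negative charge, N1 takes a formal positive one, and N1-C3 rises to a double bond as drawn. The hydroxyl group stays on C7, the methyl group too.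

Which atoms close a ring at the saddle point? The migrating carbon C5 bridges its old partner C7 and its new partner C2, and these three labelled atoms form the ring at the transition state, while the changes along C3 and N1 lie outside it.

How high is the barrier of such a shift, and where do the two ends of the path lie relative to each other? An energy needs a convention, and here barriers are counted from the minimum at the reactant end of the path; unless something else is named they are given in electronic energy, in the gas phase, at B3LYP-D3(BJ)/def2-SVP. The geometries of the saddle point and of the minima on both sides were optimised at B3LYP-D3(BJ)/def2-SVP. For the climb the calculation finds a barrier of 57.1 kcal/mol in electronic energy above the minimum at the reactant end of the path at B3LYP-D3(BJ)/def2-SVP in the gas phase. Between the ends of the path stands a reaction energy of -9.2 kcal/mol in electronic energy between the minima at the two ends of the path at B3LYP-D3(BJ)/def2-SVP in the gas phase.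

What does the closest relative by name give, as a single point on the same set of geometries? The result is a barrier of 58.5 kcal/mol in electronic energy above the minimum at the reactant end of the path at B3LYP/def2-SVP//B3LYP-D3(BJ)/def2-SVP in the gas phase. As for the shift, set against B3LYP-D3(BJ)/def2-SVP, B3LYP/def2-SVP//B3LYP-D3(BJ)/def2-SVP raises the barrier, counted from the minimum at the reactant end of the path, by 1.4 kcal/mol, both in electronic energy in the gas phase. The product side comes with a reaction energy of -8.3 kcal/mol in electronic energy between the minima at the two ends of the path at B3LYP/def2-SVP//B3LYP-D3(BJ)/def2-SVP in the gas phase.

Next comes a level with another name in both of its parts. Single points there yield a barrier of 62.4 kcal/mol in electronic energy above the minimum at the reactant end of the path at M06-2X/def2-TZVP//B3LYP-D3(BJ)/def2-SVP in the gas phase. In the comparison, set against B3LYP-D3(BJ)/def2-SVP, M06-2X/def2-TZVP//B3LYP-D3(BJ)/def2-SVP raises the barrier, counted from the minimum at the reactant end of the path, by 5.3 kcal/mol, both in electronic energy in the gas phase. For the two ends this level has a reaction energy of -0.3 kcal/mol in electronic energy between the minima at the two ends of the path at M06-2X/def2-TZVP//B3LYP-D3(BJ)/def2-SVP in the gas phase.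

What remains is the fourth level. Its answer for the shift of C5 is a barrier of 60.1 kcal/mol in electronic energy above the minimum at the reactant end of the path at ωB97M-V/def2-TZVP//B3LYP-D3(BJ)/def2-SVP in the gas phase. Here, set against B3LYP-D3(BJ)/def2-SVP, ωB97M-V/def2-TZVP//B3LYP-D3(BJ)/def2-SVP raises the barrier, counted from the minimum at the reactant end of the path, by 3.0 kcal/mol, both in electronic energy in the gas phase. The two minima are separated by a reaction energy of -3.9 kcal/mol in electronic energy between the minima at the two ends of the path at ωB97M-V/def2-TZVP//B3LYP-D3(BJ)/def2-SVP in the gas phase.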